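The forecaster could see the structures, the bonds that change, the level and the medium; no number of the calculation reached it. The reaction as drawn is `C[C:2](C(F)(F)F)=[CH2:4].N#Cc1cccc([C:3](=[O:5])[O:6][OH:1])c1>>C[C@:2]1(C(F)(F)F)[CH2:4][O:1]1.N#Cc1cccc([C:3]([OH:5])=[O:6])c1`. As drawn, from left to right, this step is an epoxidation of an alkene by a peracid (the Prilezhaev reaction). Partner A is `[CH2:4]=[C:2](C)C(F)(F)F`, which bears C2 and C4, and partner B is `N#Cc1cccc([C:3](=[O:5])[O:6][OH:1])c1`, which bears O1, C3, O5, O6 and H1. C2 bears the methyl and trifluoromethyl groups, and C4 is the methylene end of the double bond. On the other side, O1 is the terminal peroxide oxygen and carries H1, O6 links it to C3, and O5 is the carbonyl oxygen. From the drawing, C4-O1 and C2-O1 form, O1-O6 and O1-H1 break, and H1-O5 forms. C4-C2 drops to a single bond, C3-O5 drops to a single bond, and O6-C3 rises to a double bond.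

The forecaster reasoned that the trifluoromethyl group on C2 would drain electron density from the double bond and leave it a poor nucleophile toward the electrophilic oxygen. It reasoned that the methyl group on the same carbon would compensate only a little. The cyano group on the ring was thought to make the peroxide oxygen more electrophilic and the carboxylate a better leaving group. The forecaster expected this to lower the barrier somewhat. The forecaster concluded that the step should be clearly harder than for a simple alkyl-substituted alkene. It judged the barrier above the weakly bound complex from this balance.

The forecaster reasoned that the polarization of the double bond should bring O1 closer to C4, with the bond to C2 lagging behind. The forecaster expected a proton transfer that would be only modestly advanced. It assumed that O1-H1 would stay largely intact and that the distance H1-O5 would be shortened. The forecaster reasoned that an electron-poor alkene should shift the transition state toward the product side. It judged that the forming bonds would still be long and that O1-O6 would be only partly stretched. The forecaster concluded that the transition state would be central.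

Turning to the energies, the level is ωB97M-V/def2-TZVP//B3LYP-D3(BJ)/def2-SVP in the gas phase, the energies are given in electronic energy and a barrier is counted from the complex of the two partners, unless something else is named. The saddle point carries a single imaginary frequency of 452i cm-1. Split into deformation and interaction, the 1.8 kcal/mol of electronic energy to distort partner A, the 27.7 kcal/mol of electronic energy to distort partner B and the electronic interaction energy of -16.2 kcal/mol between them add up to the barrier of 13.3 kcal/mol in electronic energy above the separated molecules at B3LYP-D3(BJ)/def2-SVP in the gas phase. The calculation then places the step at a barrier of 29.3 kcal/mol in electronic energy above the complex of the two partners at ωB97M-V/def2-TZVP//B3LYP-D3(BJ)/def2-SVP in the gas phase. The blind forecast of 22.0 kcal/mol for the barrier in electronic energy above the complex of the two partners at ωB97M-V/def2-TZVP//B3LYP-D3(BJ)/def2-SVP in the gas phase lies 7.3 kcal/mol under the calculated value. The step as a whole has a reaction energy that comes to -54.6 kcal/mol in electronic energy between the minima at the two ends of the path at ωB97M-V/def2-TZVP//B3LYP-D3(BJ)/def2-SVP in the gas phase.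

The frontier orbitals of the two partners come next. The gap from the HOMO of partner A to the LUMO of partner B at B3LYP-D3(BJ)/def2-SVP, 5.3 eV, is smaller than the gap from the HOMO of partner B to the LUMO of partner A at B3LYP-D3(BJ)/def2-SVP, 7.3 eV. For the charges and bond orders that follow, the charges are IAO charges and the bond orders are of Wiberg's kind, in the IAO basis, at B3LYP-D3(BJ)/def2-SVP. Partner A has given up 0.32 e of charge at the transition state, and partner B has taken up 0.32 e of charge at the transition state. The inner peroxide oxygen shows a charge of -0.16 e on O6 at the reactant end of the path and a charge of -0.34 e on O6 at the transition state. The methylene end shows a charge of -0.28 e on C4 at the reactant end of the path and a charge of -0.18 e on C4 at the transition state.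

The geometry offers the next test. The new bond at C4 has C4-O1 measuring 1.43 Å at the product end of the path, and the optimised transition state has C4-O1 measuring 2.04 Å at the transition state. The forecast of 2.00 Å for C4-O1 is 0.04 Å shorter than the calculated value and counts as a hit. C4-O1 at the transition state, 2.04 Å, and C2-O1, 2.05 Å, are about the same. The new bond to H1 has H1-O5 measuring 0.99 Å at the product end of the path, and the optimised transition state has H1-O5 measuring 1.58 Å at the transition state. The forecast of 1.55 Å for H1-O5 is 0.03 Å shorter than the calculated value and counts as a hit. The peroxide bond shows O1-O6 measuring 1.42 Å at the reactant end of the path and O1-O6 measuring 1.83 Å at the transition state.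

How far has each bond come? C4-O1 has made 37% of its change in bond order, and C2-O1 has made 33% of its change in bond order. For the peroxide bond, O1-O6 has made 47% of its change in bond order. For the transfer of H1, H1-O5 has made 16% of its change in bond order, and O1-H1 has made 13% of its change in bond order. Along the path the bonds change in one stage. On average the several forming and breaking bonds stand at 29% of their change in bond order at the transition state. The blind forecast that the transition state would be central does not hold: this is an early transition state.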